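Good, keep your eyes on the drawing for this one: `N#C[C:7]1=[C:4](C#N)[C@:3]2(c3cccc(F)c3)[CH:5]=[CH:1][C@H:6]1[CH2:8][CH2:11]2>>N#C[c:7]1[c:4](C#N)[c:3](-c2cccc(F)c2)[cH:5][cH:1][cH:6]1.[CH2:8]=[CH2:11]`. What sits on the reacting atoms? C3 is a bridgehead and carries a phenyl ring with fluorine at its meta position, and C6, the other bridgehead, carries a hydrogen. What sits next to them? C4, bonded to C3, bears a cyano group, and C7, bonded to C6, bears another cyano group, with C4 and C7 joined by a drawn double bond. On the other side, C3 is bonded to C5 and C6 to C1, and C5 and C1 are the two carbons of the other drawn double bond, each with one hydrogen. And the remaining two atoms? C8 and C11 are methylene groups with no substituent, bonded to each other, with C11 bonded to C3 and C8 bonded to C6.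

The step drawn here, read from left to right, is a retro-Diels-Alder loss of an alkene from a bicyclooctadiene to an arene.

Now read the change off the two sides. Which bonds go? There are two of them: C3-C11 breaks and C6-C8 breaks. Does anything new join up? No pair of atoms that stood apart in the reactant becomes bonded in the products. Where do the two methylene carbons go? They leave as one molecule, ethene, `[CH2:8]=[CH2:11]`. C8-C11 rises to a double bond. What about the rings? The reactant's bicyclic core holds three six-membered rings. Two of them run through C8 and C11: C3, C4, C7, C6, C8, C11 is one, and C3, C5, C1, C6, C8, C11 is the other. Both of these are gone in the products. The third ring is C3, C4, C7, C6, C1, C5, and it stays, as the benzene ring of `N#C[c:7]1[cH:6][cH:1][cH:5][c:3](-c2cccc(F)c2)[c:4]1C#N`. C3-C4, C3-C5, C7-C6 and C6-C1, drawn single in the reactant, gain double-bond character. C4-C7 and C1-C5, drawn double in the reactant, become bonds of the benzene ring. Both cyano groups stay on C7 and C4, the fluorophenyl ring stays on C3, and C5, C1 and C6 each hold one hydrogen in the product.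

A bond's progress is the share made of its change in Wiberg bond order from end to end of the path; the energies, electronic, in the gas phase, at B3LYP-D3(BJ)/def2-SVP, count from the minimum at the reactant end of the path. 28.2 kcal/mol up to the saddle point, -5.2 kcal/mol from end to end of the path. The saddle point in numbers: C3-C11 2.19 Å (bond order 0.42) and C6-C8 2.02 Å (bond order 0.51). On the mean the two breaking bonds have come 51% of their way at the saddle point; the 108 steps of its class computed alike show a median of 51%, eight of ten between 49% and 52%: this step lies at that median. These steps split at their median reaction energy, -5.2 kcal/mol: the more downhill half has its saddle points at a median of 50%, the other half at 52%: in this class the bonds have come less far at the saddle points of the more downhill steps; this step is of the more downhill half. Its class beside two others computed alike, in the order of their median reaction energies; each gives that median and the median of how far the bonds have come at the saddle points: an addition of a singlet carbene to an alkyne (a cyclopropene forms), 83 steps: -66.5 kcal/mol, 25%; a hetero-Diels-Alder reaction of a diene with a heterodienophile, 616 steps: -15.4 kcal/mol, 43%; this step's class, 108 steps: -5.2 kcal/mol, 51%. Eight of ten or more of the steps of this step's class keep within 2 points of its median; allow for as much on a next step of the class; less far the more downhill that next step is.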